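Start with the drawing: `CO[C:6]([O:7][CH2:8][C:1](C1CC1)=[CH2:3])=[S:4]>>CO[C:6](=[O:7])[S:4][CH2:3][C:1](C1CC1)=[CH2:8]`. C6 carries a methoxy group, a double bond to S4 and a single bond to O7. O7 leads through the methylene C8 to C1, and C1 bears a cyclopropyl ring and the terminal methylene C3. The S4-C3 bond forms and the O7-C8 bond breaks. On the drawn product side, C6-O7 rises to a double bond and S4-C6 drops to a single bond. C8-C1 rises to a double bond as well, and C1-C3 drops to a single bond.

The step drawn here, read from left to right, is a concerted [3,3] rearrangement of an O-allylic thiono compound to the S-allylic thiolo compound.

What should such a step cost? The forecaster reasoned that no charge should build up across the six reacting atoms. It thought that the large, soft sulfur should form its new bond cheaply. The cyclopropyl group on C1 should ease the barrier slightly through conjugation with its bent bonds. The methoxy group on C6 should push electron density onto S4 and help its attack at C3. The forecaster assumed that the alkene would keep the same substitution pattern on both sides. The forecaster argued that the driving force would come almost entirely from swapping a thiocarbonyl for a carbonyl group. It judged the carbonyl pi bond to be far stronger than the thiocarbonyl pi bond.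

How high is the saddle point? Barriers are counted from the reactant at its lowest located minimum; unless something else is named they are given in electronic energy, in the gas phase, at ωB97M-V/def2-TZVP//B3LYP-D3(BJ)/def2-SVP. The path computed for this step runs through the chair saddle point. For this step the calculation gives a barrier in electronic energy above the reactant at its lowest located minimum at ωB97M-V/def2-TZVP//B3LYP-D3(BJ)/def2-SVP in the gas phase that comes to 32.4 kcal/mol. The blind forecast of 25.0 kcal/mol for the barrier in electronic energy above the reactant at its lowest located minimum at ωB97M-V/def2-TZVP//B3LYP-D3(BJ)/def2-SVP in the gas phase lies 7.4 kcal/mol under the calculated value.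

Can a bare electronic number be trusted alone? With zero-point energy the step shows a barrier in electronic energy with zero-point energy above the reactant at its lowest located minimum at ωB97M-V/def2-TZVP//B3LYP-D3(BJ)/def2-SVP in the gas phase that comes to 30.8 kcal/mol. The enthalpy comes next, and it brings a barrier in enthalpy above the reactant at its lowest located minimum at ωB97M-V/def2-TZVP//B3LYP-D3(BJ)/def2-SVP in the gas phase that comes to 30.5 kcal/mol. The next question is free energy, and here the step shows a barrier in free energy (harmonic, 1 atm) above the reactant at its lowest located minimum at ωB97M-V/def2-TZVP//B3LYP-D3(BJ)/def2-SVP in the gas phase that comes to 31.7 kcal/mol.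

Do the soft vibrations need separate care? The treatment of low modes after Grimme gives each vibration an entropy between that of a harmonic oscillator and that of a free rotor, closer to the rotor the softer the vibration, while zero-point energy and enthalpy stay harmonic. With that treatment the step shows a barrier in free energy (low modes after Grimme, 1 atm) above the reactant at its lowest located minimum at ωB97M-V/def2-TZVP//B3LYP-D3(BJ)/def2-SVP in the gas phase that comes to 31.5 kcal/mol.

One question remains, the standard state. The harmonic treatment now shows a barrier in free energy (harmonic, 1 M) above the reactant at its lowest located minimum at ωB97M-V/def2-TZVP//B3LYP-D3(BJ)/def2-SVP in the gas phase that comes to 31.7 kcal/mol. The low-mode treatment shows a barrier in free energy (low modes after Grimme, 1 M) above the reactant at its lowest located minimum at ωB97M-V/def2-TZVP//B3LYP-D3(BJ)/def2-SVP in the gas phase that comes to 31.5 kcal/mol.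

Where does the step lead? The path ends with a reaction energy of -14.0 kcal/mol in electronic energy between the minima at the two ends of the path at ωB97M-V/def2-TZVP//B3LYP-D3(BJ)/def2-SVP in the gas phase. The same two minima also give a reaction energy of -12.3 kcal/mol in electronic energy between the minima at the two ends of the path at B3LYP-D3(BJ)/def2-SVP in the gas phase. The last comparison brings a reaction energy of -16.1 kcal/mol in electronic energy between the separate, relaxed molecules of the two sides at ωB97M-V/def2-TZVP//B3LYP-D3(BJ)/def2-SVP in the gas phase. The blind forecast of -17.0 kcal/mol for the reaction energy in electronic energy between the separate, relaxed molecules of the two sides at ωB97M-V/def2-TZVP//B3LYP-D3(BJ)/def2-SVP in the gas phase lies 0.9 kcal/mol under the calculated value and counts as a hit.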